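Start with the bonds to be made and broken, labelled on this drawing: `COC(OC)[C:5](/[CH:7]=[N:1]/C)=[N+:3]=[N-:8]>>COC(OC)[c:5]1[cH:7][n:1](C)[n:8][n:3]1`. As drawn, from left to right, this step is a ring closure of an alpha-diazoimine to a 1,2,3-triazole. The new bond is N1-N8, and as drawn no pair of bonded atoms comes apart. The starting material is one open-chain molecule, and the atoms that matter run in a line: N1, C7, C5, N3, N8. N1 is the imine nitrogen and carries a methyl group. It is double-bonded to C7, which carries one hydrogen. C7 is joined by a single bond to C5, the diazo carbon, and C5 also carries the dimethoxymethyl group, a carbon with one hydrogen and two methoxy groups. The diazo unit runs on from C5 to N3, with a formal positive charge, and ends at N8, with a formal negative charge. N1-N8 joins the two ends of that line into a ring of five atoms, and the product bears no formal charges. C7-C5 rises to a double bond, and N1-C7 and C5-N3 each drop to a single bond. Geometries from B3LYP-D3(BJ)/def2-SVP; on them electronic energies in the gas phase, barriers from the reactant at its lowest located minimum. This step's barrier reads 11.7 kcal/mol at M06-2X/def2-TZVP and 9.1 kcal/mol at ωB97M-V/def2-TZVP, a move by -2.6 kcal/mol. Of its class 80 steps are computed alike: for them that move has a median of -2.4 kcal/mol, and eight of ten lie between -3.0 kcal/mol and -1.9 kcal/mol: this step lies inside that span. Take the barrier at M06-2X/def2-TZVP of a next step computed alike and add the median of its class; the barrier at ωB97M-V/def2-TZVP should lie within 0.6 kcal/mol of that: eight of ten or more of the counted steps lay inside. Left as it stands, this step's 11.7 kcal/mol at M06-2X/def2-TZVP lies 2.6 kcal/mol from its barrier at ωB97M-V/def2-TZVP; the sum with the median, 9.3 kcal/mol, is 0.2 kcal/mol off, within the allowance. This step is one of the 80 steps counted.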